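Start with the drawing, here for the trifluoroacetyl member: `Cl[C:2]1=[CH:1]CC[CH:3]=[CH:4]1.O=C(C(F)(F)F)[CH:5]=[CH2:8]>>O=C(C(F)(F)F)[C@@H:5]1[C@H:1]2CC[C@H:3]([CH:4]=[C:2]2Cl)[CH2:8]1`. The diene is `Cl[C:2]1=[CH:1]CC[CH:3]=[CH:4]1`, a six-membered ring with a chlorine on C2, right beside the reacting carbon C1. The other reacting end of the diene is C3. The dienophile here is `O=C(C(F)(F)F)[CH:5]=[CH2:8]`, where C5 carries the carbonyl group and C8 is a plain methylene end. The formyl member brings the same diene to `O=C[CH:5]=[CH2:8]`.

Two new bonds close the step: C1-C5 forms and C3-C8 forms. Along the way C2-C4 rises to a double bond, C1-C2 drops to a single bond, C4-C3 drops to a single bond and C5-C8 drops to a single bond.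

The one change is on the carbonyl carbon, which bears a trifluoromethyl group in one member and a hydrogen in the other. The group that varies sits directly on C5, an atom that gains a bond. The carbonyl carbon stands between C5 and the site of the swap.

The forecaster reasoned that the trifluoromethyl group would pull electrons strongly from the carbonyl and make C5 and C8 more electrophilic than in the formyl member. The forecaster expected that to bring the diene's donor orbital and the dienophile's acceptor orbital closer in energy. The forecaster concluded that the trifluoroacetyl member would have the lower barrier, and that the gap between the two barriers would be clear.

Unless something else is named, an energy here is an electronic energy at ωB97M-V/def2-TZVP on geometries from B3LYP-D3(BJ)/def2-SVP in the gas phase and a barrier is counted from the separated molecules. As to direction, the blind forecast that the trifluoroacetyl member would have the lower barrier holds: the barrier in electronic energy above the separated molecules at ωB97M-V/def2-TZVP//B3LYP-D3(BJ)/def2-SVP in the gas phase for the formyl member, 17.7 kcal/mol, is higher than that for the trifluoroacetyl member, 13.6 kcal/mol. The blind forecast of 3.0 kcal/mol for the gap by which the trifluoroacetyl member would lie below the other, both barriers taken in electronic energy above the separated molecules at ωB97M-V/def2-TZVP//B3LYP-D3(BJ)/def2-SVP in the gas phase, came out 1.1 kcal/mol too small, which counts as a hit. Read from one member to the other, the barrier in electronic energy above the separated molecules at ωB97M-V/def2-TZVP//B3LYP-D3(BJ)/def2-SVP in the gas phase of the trifluoroacetyl member lies 4.1 kcal/mol below that of the formyl member.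

Now the transition states. In each member the reacting atoms form a ring of six atoms, endo, with the carbonyl s-cis. The bond to look at now is C1-C5, the one that reaches the carbon bearing the varied group. C1-C5 at the transition state of the trifluoroacetyl member, 2.58 Å, is longer than that bond at the transition state of the formyl member, 2.52 Å. C8 stands at the other end of the dienophile, and C3-C8 at the transition state of the trifluoroacetyl member, 2.06 Å, is shorter than that bond at the transition state of the formyl member, 2.10 Å.

To judge how far each bond has come, note that the bond orders are of Wiberg's kind, in the IAO basis, at B3LYP-D3(BJ)/def2-SVP. At the transition state of the trifluoroacetyl member, C1-C5 is less advanced than C3-C8, and at the transition state of the formyl member, C3-C8 is further along than C1-C5. Taking the two forming bonds as a pair, the mean share of their change in bond order that the two forming bonds have made at the transition state of the formyl member, 34%, and that at the transition state of the trifluoroacetyl member, 34%, are about the same. On how evenly they change, the synchronicity at the transition state of the formyl member, 0.70, is larger than that at the transition state of the trifluoroacetyl member, 0.63. The transition state is early in both members.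

The step ends at `O=C([C@H]1C[C@H]2C=C(Cl)[C@@H]1CC2)C(F)(F)F` for the trifluoroacetyl member and at `O=C[C@@H]1C[C@@H]2C=C(Cl)[C@H]1CC2` for the formyl member. For that end point, the reaction energy in electronic energy between the separate, relaxed molecules of the two sides at ωB97M-V/def2-TZVP//B3LYP-D3(BJ)/def2-SVP in the gas phase for the trifluoroacetyl member, -39.5 kcal/mol, is lower than that for the formyl member, -38.2 kcal/mol. Finally, the barrier in electronic energy above the separated molecules at B3LYP-D3(BJ)/def2-SVP in the gas phase for the trifluoroacetyl member, 5.3 kcal/mol, is lower than that for the formyl member, 10.0 kcal/mol.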